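I start with the reaction as drawn: `C1C[NH+:7]([C@:8]([O-:6])(OCC(F)(F)F)[C@H](N[C@H](c2ccccc2)C)[C@H](C(=O)c2ccc(Cl)cc2)C)CC1.[nH:3]1cccc[c:1]1=[O:11]>>C[C@@H](c1ccccc1)N[C@H]([C@@H](C)C(c1ccc(cc1)Cl)=O)[C@:8](OCC(F)(F)F)([OH:6])[N:7]1CCCC1.[OH:11][c:1]1[n:3]cccc1`.

The forecaster thought of the charges. It reasoned that in the gas phase the reactant would be a very high-energy species, with alkoxide and ammonium centres on the same carbon. The forecaster judged the alkoxide to be an extremely strong base, tempered only slightly by the trifluoroethoxy group. Quenching those charges should release a great deal of energy. That release should outweigh what the forecaster mistook for a small cost of forming the hydroxypyridine tautomer, which on its own in the gas phase is slightly more stable than the pyridone. The forecaster thought the pyridone well suited as a bridge, with its two sites adjacent. It assumed that both protons would be well placed in the reactant and that little reorganisation would be needed. It expected a low barrier. It thought the zero-point loss of the two stretching modes could lower that barrier further on the free-energy scale.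

The forecaster reasoned that the alkoxide would be the driving force. H3 should be mostly delivered to O6 at the saddle, with a short bond between them. The pyridone should begin to resemble its anion, and its oxygen O11 should become basic enough to pull on H7. The forecaster expected this second transfer to be the less advanced one, with H7 closer to N7 and a longer bond to O11.

Now I read the drawing myself. C8 carries O6, N7 and the trifluoroethoxy group. O6 bears a negative charge and N7 a positive one. Two bonds form, O6-H3 and H7-O11. Two break, N7-H7 and N3-H3.

The change drawn is a proton relay by way of 2-pyridone that turns a zwitterionic tetrahedral adduct into the neutral form.

I need the setting before any energy. Both geometries and energies come from a neural network potential named OrbMol v2. Gas-phase free energy (Grimme's treatment of low modes, at 298 K and 1 atm) is meant, counted from the starting minimum; in that minimum the molecules form one complex.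

The height comes next. The calculation arrives at a barrier that comes to 1.1 kcal/mol. The blind guess of 2.0 kcal/mol for the barrier proved 0.9 kcal/mol too high. The start is one located arrangement of the partners, in one conformer, which need not be the lowest.

I turn to H3. The reactant has an N3-H3 length of 1.05 Å at the start of the path. The saddle point shows an N3-H3 separation of 1.33 Å at the transition state. On the oxygen side, the product has O6-H3 of length 0.99 Å at the product end. The optimised saddle point shows O6-H3 measuring 1.16 Å at the saddle. The forecast of 1.15 Å for O6-H3 was 0.01 Å too short.

I want bond orders for the same two contacts. Bond orders are Wiberg's, from GFN2-xTB. For H3 the saddle point carries an N3-H3 bond order of 0.38 at the transition state and an O6-H3 bond order of 0.49.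

Now H7. The reactant has N7-H7 of length 1.04 Å at the start of the path. In the saddle point I find N7-H7 of length 1.09 Å at the transition state and an N7-H7 bond order of 0.71. N3-H3 in the transition state, 1.33 Å, is longer than N7-H7, 1.09 Å.

Two carbon-oxygen bonds belong in this picture as well. The computed structure has a C8-O6 bond order of 1.15 in the transition state and an O11-C1 bond order of 1.39.

One contact remains, the one between H7 and O11. The product has H7-O11 at 1.01 Å at the product end. The saddle point has an H7-O11 bond order of 0.18 at the transition state and H7-O11 at 1.51 Å at the saddle point. The forecast of 1.40 Å for H7-O11 was 0.11 Å too short. The potential mimics ωB97M-V with def2-TZVPD. The energy of the saddle point was lowered by three tenths of a kcal/mol, to match DFT on steps of this kind.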